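The bonds at stake in `COC(=O)CC[S:5]C.C=C[CH2:4][Br:9]>>C=C[CH2:4][S@+:5](C)CCC(=O)OC.[Br-:9]` are S5-C4, which forms, and C4-Br9, which breaks. The step drawn here, read from left to right, is a bimolecular alkylation of a sulfide by an alkyl halide to a sulfonium salt. S5 begins as a neutral sulfur atom carrying a methyl group and a two-carbon chain that ends in the methyl ester. C4 is a methylene carbon bonded to Br9 and to the vinyl group. In the product S5 bears three carbon substituents and a formal positive charge, and Br9 stands alone as the bromide anion, so two neutral molecules end as a pair of ions.

How high is the saddle point between these two ends? Which kind of energy does a quoted barrier belong to, and from which point does the count begin? Barriers are counted from the separated molecules; unless something else is named they are given in electronic energy, in a conductor-like polarizable continuum model of acetonitrile, at ωB97M-V/def2-TZVP//B3LYP-D3(BJ)/ma-def2-SVP (with p functions on hydrogen); the geometries were optimised in that medium too. Under that convention the step has a barrier of 15.2 kcal/mol in electronic energy above the separated molecules at ωB97M-V/def2-TZVP//B3LYP-D3(BJ)/ma-def2-SVP (with p functions on hydrogen) in a conductor-like polarizable continuum model of acetonitrile.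

Now the kinds of energy, one at a time, with the zero kept in place. The first correction leads to a barrier of 15.7 kcal/mol in electronic energy with zero-point energy above the separated molecules at ωB97M-V/def2-TZVP//B3LYP-D3(BJ)/ma-def2-SVP (with p functions on hydrogen) in a conductor-like polarizable continuum model of acetonitrile. The next kind gives a barrier of 15.8 kcal/mol in enthalpy above the separated molecules at ωB97M-V/def2-TZVP//B3LYP-D3(BJ)/ma-def2-SVP (with p functions on hydrogen) in a conductor-like polarizable continuum model of acetonitrile. The move to free energy opens with a barrier of 26.7 kcal/mol in free energy (harmonic, 1 atm) above the separated molecules at ωB97M-V/def2-TZVP//B3LYP-D3(BJ)/ma-def2-SVP (with p functions on hydrogen) in a conductor-like polarizable continuum model of acetonitrile. The treatment of low modes after Grimme places the entropy of each vibration between that of a harmonic oscillator and that of a free rotor, the closer to the rotor the softer the vibration, and leaves zero-point energy and enthalpy harmonic. That treatment yields a barrier of 28.4 kcal/mol in free energy (low modes after Grimme, 1 atm) above the separated molecules at ωB97M-V/def2-TZVP//B3LYP-D3(BJ)/ma-def2-SVP (with p functions on hydrogen) in a conductor-like polarizable continuum model of acetonitrile. The standard state is the remaining choice in this series. The harmonic treatment then comes to a barrier of 24.8 kcal/mol in free energy (harmonic, 1 M) above the separated molecules at ωB97M-V/def2-TZVP//B3LYP-D3(BJ)/ma-def2-SVP (with p functions on hydrogen) in a conductor-like polarizable continuum model of acetonitrile. The treatment of low modes comes to a barrier of 26.5 kcal/mol in free energy (low modes after Grimme, 1 M) above the separated molecules at ωB97M-V/def2-TZVP//B3LYP-D3(BJ)/ma-def2-SVP (with p functions on hydrogen) in a conductor-like polarizable continuum model of acetonitrile.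

The zero is a choice as well. The two partners can first form a complex, the minimum at the reactant end of the path. The step then has a barrier of 17.6 kcal/mol in electronic energy above the complex of the two partners at ωB97M-V/def2-TZVP//B3LYP-D3(BJ)/ma-def2-SVP (with p functions on hydrogen) in a conductor-like polarizable continuum model of acetonitrile. Beside it stands a barrier of 18.8 kcal/mol in free energy (harmonic, 1 M) above the complex of the two partners at ωB97M-V/def2-TZVP//B3LYP-D3(BJ)/ma-def2-SVP (with p functions on hydrogen) in a conductor-like polarizable continuum model of acetonitrile. And with the basis used for the geometries, how far apart do the two zeros lie? Counted from the complex of the two partners the barrier in electronic energy at B3LYP-D3(BJ)/ma-def2-SVP (with p functions on hydrogen) in a conductor-like polarizable continuum model of acetonitrile is 3.6 kcal/mol higher than counted from the separated molecules. Keep basis-set superposition in mind: with a double-zeta basis, partners that sit close use each other's basis functions, so the complex and the saddle point both come out a few kcal/mol too low relative to the separated molecules.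

What remains is where the step leads. The path has a reaction energy in electronic energy between the minima at the two ends of the path at B3LYP-D3(BJ)/ma-def2-SVP (with p functions on hydrogen) in a conductor-like polarizable continuum model of acetonitrile that comes to -9.6 kcal/mol. The step has a reaction energy in electronic energy between the minima at the two ends of the path at ωB97M-V/def2-TZVP//B3LYP-D3(BJ)/ma-def2-SVP (with p functions on hydrogen) in a conductor-like polarizable continuum model of acetonitrile that comes to -9.5 kcal/mol.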